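Look at `C/[CH:3]=[N+:7](/C)[O-:4].FC(F)[C:2]#[CH:9]>>C[C@@H:3]1[N:7](C)[O:4][C:2](C(F)F)=[CH:9]1`: what has to be made and broken among C3, C9, O4, C2 and N7? As drawn, from left to right, this step is a 1,3-dipolar cycloaddition of a nitrone to an alkyne. On the left you have two molecules. In the nitrone, C3 carries a methyl group and a hydrogen and is double-bonded to N7; N7 carries a second methyl group, a formal positive charge and O4, which carries a formal negative charge. In the alkyne, C2 and C9 share a triple bond, with a difluoromethyl group on C2 and a hydrogen on C9. On the right you have one molecule, built on a ring of five atoms: C3, N7, O4, C2 and C9. What is new? C3-C9 forms, joining the methyl-bearing carbon of the nitrone to the alkyne carbon with the hydrogen. O4-C2 forms, joining the oxygen to the alkyne carbon with the difluoromethyl group. What is gone? No atom leaves. C3-N7 drops to a single bond, and C2-C9, triple in the alkyne, is a double bond in the ring. The formal charges on N7 and O4 are gone from the drawing, and C3 is a stereocentre as drawn. Electronic energies in the gas phase are used throughout; the geometries come from B3LYP-D3(BJ)/def2-SVP and stay the same at both levels; reaction energies are differences between the separate, relaxed molecules of the two sides. For this step the calculation gives a reaction energy of -46.3 kcal/mol at B3LYP/def2-SVP and of -52.1 kcal/mol at B3LYP-D3(BJ)/def2-SVP; the shift is -5.8 kcal/mol. Among the 416 steps counted for this class, shifts run from -8.7 kcal/mol to -5.4 kcal/mol in eight cases of ten, with a median of -6.9 kcal/mol; this step is among those counted and lies inside that span. For a further step in this class, the estimate of the reaction energy at B3LYP-D3(BJ)/def2-SVP is the value at B3LYP/def2-SVP less 6.9 kcal/mol, allowing 1.8 kcal/mol, that span's farthest reach from its median; it is the shift's spread that the margin measures: how near either level comes to the true value is another matter. Applied to this step, the rule turns -46.3 kcal/mol into -53.2 kcal/mol (less 6.9 kcal/mol); the value computed at B3LYP-D3(BJ)/def2-SVP is -52.1 kcal/mol; the two values lie 1.1 kcal/mol apart, inside the margin.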